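`NC(=O)[CH:6]=[CH2:2].O=[N+]([O-])c1cccc([C:9](=[O:10])[O:3][OH:1])c1>>NC(=O)[C@H:6]1[CH2:2][O:1]1.O=[N+]([O-])c1cccc([C:9]([OH:10])=[O:3])c1`

`C[CH:6]=[CH2:2].O=[N+]([O-])c1cccc([C:9](=[O:10])[O:3][OH:1])c1>>C[C@H:6]1[CH2:2][O:1]1.O=[N+]([O-])c1cccc([C:9]([OH:10])=[O:3])c1`

One class holds both reactions shown: taken from left to right as drawn, either one is an epoxidation of an alkene by a peracid (the Prilezhaev reaction).

One group is all that separates the two reactions: the carbamoyl member has a carbamoyl group on C6, and the methyl member has a methyl group there. On the left-hand side of each member stand two molecules, an alkene with the double bond C2-C6 and a peracid. In the peracid, C9 carries the carbonyl oxygen O10 and a chain of O3, O1 and H1. On the right-hand side of each member stand an epoxide and a carboxylic acid. The epoxide is a three-membered ring. Its ring atoms are C2, C6 and O1.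

Three bonds stand on the right-hand side that the left-hand side does not have: C2-O1, C6-O1 and H1-O10. Two bonds of the left-hand side are gone: O1-O3 and O1-H1. C2-C6 drops to a single bond. In the acid, O3-C9 rises to a double bond and C9-O10 drops to a single bond.

The changed group stands directly on C6, one of the atoms whose bonds change: an alkene carbon on the left-hand side, a ring carbon of the epoxide on the right-hand side. C2 is next to that position. The atoms C9, O3, O10 and H1 lie further off, in the other molecule on both sides.

The reaction energies compared are electronic ones, from the single level B3LYP-D3(BJ)/def2-SVP; in the solvent model no structure is relaxed again: reactants and products stand as optimised in the gas phase; reaction energies are ranked with their signs, the more negative being the lower, and not ranked at 1.0 kcal/mol or less apart; for both members the reaction energy is taken between the separate, relaxed molecules of the two sides, right-hand side less left-hand side.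

Taken in the gas phase, the reaction energy is -50.0 kcal/mol in the carbamoyl member's case and -49.8 kcal/mol in the methyl member's: too close to call, the difference being 0.2 kcal/mol.

The carbamoyl member's reaction energy in a conductor-like polarizable continuum model of acetonitrile amounts to -50.7 kcal/mol, the methyl member's to -52.7 kcal/mol; the two differ by 2.0 kcal/mol, with the methyl member the lower.

The difference, the methyl member's reaction energy less the carbamoyl member's, is itself a reaction energy: that of a formal exchange, the methyl member's reaction run forwards and the carbamoyl member's run backwards.

On going from the gas phase to the conductor-like model of acetonitrile the reaction energy of the carbamoyl member shifts by -0.7 kcal/mol, the one of the methyl member by -2.9 kcal/mol: the difference goes from +0.2 kcal/mol to -2.0 kcal/mol, a change of 2.2 kcal/mol.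

Within the class (570 counted pairs from 412 reactions), the median shift of a reaction energy is 2.7 kcal/mol in size, the median change of a difference 0.3 kcal/mol; eight in ten differences change by 0.8 kcal/mol or less; 314 pairs can be ranked in the gas phase, and in the conductor-like model of acetonitrile the ranking is unchanged in 288, reversed in none and lost, as too close, in 26; the pairs counted for the class include this pair.

If a further pair from the class is to be judged, the difference in the gas phase serves as the estimate in the conductor-like model of acetonitrile, to within 0.8 kcal/mol eight times out of ten; the lower member stays the lower in 288 of 314 pairs that can be ranked; one reaction energy alone shifts by 2.7 kcal/mol in the median, at least double the 0.3 kcal/mol of a difference; the 0.8 kcal/mol reflects how the differences scatter, not how accurate the continuum model is.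

This pair: a change of 2.2 kcal/mol in the difference, outside the 0.8 kcal/mol that covers eight pairs in ten; no ranking can be given in the gas phase; in the conductor-like model of acetonitrile the methyl member is the lower.

How often such an estimate holds was counted on some computed cases of the class; for further cases it may hold less often.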